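We begin at the amide link, where a carbonyl carbon meets a nitrogen carrying a hydrogen and an aromatic ring. On the board we draw `[c:1]1([NH:3][C:5](=[O:2])[C@@H:4]2CCN(Cc3ccccc3)C2)c(C)cccc1C`, case A. Here C5 bears O2 and the saturated ring carbon C4, while N3 bears H3 and C1 of a benzene ring with methyl groups at both ortho positions. C4 belongs to a pyrrolidine ring whose nitrogen carries a benzyl group. Beside it we draw `[c:12]1(ccc(SC(F)(F)F)cc1)[C:7]([NH:10][c:8]1[n:11]ccnc1C(=O)O)=[O:13]`, case B. Here C7 bears O13 and C12 of a benzene ring with a trifluoromethylthio group at the para position, while N10 bears H10 and C8 of a pyrazine ring. C8 is bonded to N11 and to the ring carbon holding a carboxylic acid group.

Let us compare the moving parts. In both, the nitrogen holds a hydrogen, an aromatic carbon and a carbonyl carbon, and the carbonyl carbon holds an oxygen. The differences lie in the neighbours: C5 meets a saturated carbon where C7 meets an aromatic carbon, and methyl-bearing carbons flank C1 where a ring nitrogen and a carboxyl-bearing carbon flank C8.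

In each the step is a turn about the carbon-nitrogen bond in an N-aryl amide. We call that bond the axis and sort the atoms around it by the carbonyl oxygen. OrbMol v2 (a neural network potential) produced both geometries and energies. We keep the same stops for each molecule: before the turn, at the transition state, after the turn.

We walk through case A first. Before the turn C1 of case A stands on the side of O2, and after the turn H3 does. At the transition state C5-N3 of case A comes to 1.46 Å; it is 1.37 Å before the turn and 1.37 Å after the turn. A turn about C5-C4 of case A comes with the motion. Numbers mean gas-phase electronic energy, measured from the starting minimum. On the board we now write a barrier of 16.8 kcal/mol for case A. A single starting conformer stands behind each barrier. The end minus the start of case A is 0.3 kcal/mol, too little to call one the lower.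

Now we move our chalk to case B. The side of O13 of case B is held by C8 before the turn and by H10 after the turn. At the transition state the torsion angle O13-C7-N10-H10 of case B comes to 80°; it is about 160° before the turn and about 20° after the turn, and the torsion angle O13-C7-N10-C8 of case B is about -5° before the turn, -69° in the transition state and about -150° after the turn. At the saddle point C8 and H10 of case B straddle the carbonyl plane and lean toward O13. C7-N10 of case B is 1.39 Å before the turn, 1.45 Å at the saddle and 1.40 Å after the turn. What happens at the nitrogen? The sum of the three bond angles at N10 of case B is 358° before the turn, about 355° in the transition structure and 359° after the turn. The group joined through N10-C8 of case B turns as well, and the tilt about N10-C8, counted from flat, of case B goes from about 30° before the turn to about 25° at the saddle point and to about 10° after the turn. C7-C12 of case B turns as well on the way, and C7-C12 of case B reads 1.49 Å in the transition structure, against 1.50 Å before the turn and 1.50 Å after the turn. The energy column gains a barrier of 6.9 kcal/mol for case B. End minus start of case B is 0.8 kcal/mol, too little to call one the lower. The potential aims to copy ωB97M-V/def2-TZVPD. We keep that origin in mind for every figure on the board. A single way over the top was located in each molecule, and more may exist. With both paths drawn, we set the energies side by side. Case A has the higher barrier, 9.9 kcal/mol above that of case B. We glance back at the drawings, at the benzyl group on the pyrrolidine nitrogen and the trifluoromethylthio group on the para carbon. The molecules differ in more than the groups next to the axis.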